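`COC(=O)[CH:9]=[N+:3]=[N-:4].c1cc(C[C:7]#[CH:2])co1>>COC(=O)[C@@H:9]1[N:3]=[N:4][CH:2]=[C:7]1Cc1ccoc1`

`CC[CH:9]=[N+:3]=[N-:4].c1cc(C[C:7]#[CH:2])co1>>CC[C@@H:9]1[N:3]=[N:4][CH:2]=[C:7]1Cc1ccoc1`

Each of the two reactions drawn here, read from left to right, is a 1,3-dipolar cycloaddition of a diazo compound to an alkyne.

The methoxycarbonyl member and the ethyl member share one alkyne: a furan ring carries a methylene group on a ring carbon that is not bonded to the oxygen. That methylene group is bonded to C7, and C7 is triply bonded to the terminal carbon C2, which bears a hydrogen. They also share the diazo unit, a chain of C9, N3 and N4 with a formal positive charge on N3 and a formal negative charge on N4; C9 bears one hydrogen. In the same step two bonds form, C9-C7 and N4-C2. No bond breaks as drawn: C9-N3 drops to a single bond, and C7-C2 drops to a double bond. The one group that is changed stands on C9, the carbon end of the diazo unit, which is an atom that gains a bond. In the methoxycarbonyl member this group is an ester group bonded through its carbonyl carbon, and in the ethyl member it is an ethyl group. Each product holds a five-membered ring of C9, N3, N4, C2 and C7 and bears no formal charges. In this ring C9 carries a hydrogen and the changed group, C2 carries its hydrogen, and C7 carries the methylene group with the furan ring.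

No lower barrier is named where the two lie within 1.0 kcal/mol; both members' barriers are counted from the separated molecules; one set of geometries, from B3LYP-D3(BJ)/def2-SVP, serves both levels; all barriers here are electronic energies in the gas phase.

The methoxycarbonyl member comes to a barrier of 13.4 kcal/mol at B3LYP-D3(BJ)/def2-SVP, the ethyl member to one of 9.2 kcal/mol; the ethyl member's is the lower by 4.2 kcal/mol.

At ωB97M-V/def2-TZVP the barrier is 18.5 kcal/mol for the methoxycarbonyl member and 12.8 kcal/mol for the ethyl member; the gap is 5.7 kcal/mol, and the lower barrier is the ethyl member's.

From B3LYP-D3(BJ)/def2-SVP to ωB97M-V/def2-TZVP the methoxycarbonyl member's barrier moves by +5.1 kcal/mol and the ethyl member's by +3.6 kcal/mol; the gap, the ethyl member's barrier less the methoxycarbonyl member's, goes from -4.2 kcal/mol to -5.7 kcal/mol: a move of 1.5 kcal/mol.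

Across 327 counted pairs of 313 reactions in this class, 3.5 kcal/mol is the median size of a barrier's move and 0.4 kcal/mol that of a gap's; eight of ten gaps move by 1.1 kcal/mol or less; the order that is called at B3LYP-D3(BJ)/def2-SVP, in 226 pairs, stands at ωB97M-V/def2-TZVP in 209, is turned round in 4 and is too close to call in 13; the count takes in this pair too.

As for a further pair of this class, the gap at ωB97M-V/def2-TZVP is usually found within 1.1 kcal/mol of the gap at B3LYP-D3(BJ)/def2-SVP; a single barrier is another matter: its median move, 3.5 kcal/mol, is at least twice the gap's, 0.4 kcal/mol; how true either level is lies outside these numbers.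

The gap of this pair moves by 1.5 kcal/mol, which lies beyond the 1.1 kcal/mol that covers eight cases of ten; and the order stands: the lower barrier is the ethyl member's at B3LYP-D3(BJ)/def2-SVP and at ωB97M-V/def2-TZVP.

How often such an estimate holds was counted on some computed cases of the class; for further cases it may hold less often.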